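The reaction, with the atoms of the bonds to be made and broken labelled, is `C/[CH:3]=[C:7](\C(N)=O)[O:8][C:4](=O)O>>C[CH:3]([C:4](=O)O)[C:7](C(N)=O)=[O:8]`. A carbon-carbon bond forms, a carbon-oxygen bond breaks, a carbon-oxygen single bond becomes a double bond and a carbon-carbon double bond becomes a single bond: this step and the other members of its class, steps that start from one molecule, taken from a public data set and computed anew, share this pattern of bonds. In the steps of one class the same bonds change and the same ones share an atom; the members have at most 10 non-hydrogen atoms. C3-C4 forms. C4-O8 breaks. The reactant is a single open-chain molecule with no ring as drawn. C3 bears a methyl group and one hydrogen and is double-bonded to C7. C7 bears a primary amide group, attached through that group's carbonyl carbon, and its remaining partner is O8. As drawn, the amide group stands on the same side of the double bond as the methyl group, and O8 stands on the opposite side. O8 is a bridging oxygen with two single bonds, one to C7 and one to C4. C4 is the central carbon of a carbonate unit: besides O8, it bears a doubly bonded oxygen and a hydroxyl group. In the same step, C7-O8 rises to a double bond and C3-C7 drops to a single bond. At the saddle point, the reacting atoms C3, C4, O8 and C7 form a ring of four atoms. The product is again an open-chain molecule, new in its carboxylic acid group and its ketone: C3 now bears the methyl group, one hydrogen, C7 and the acid carbon C4, and C7 is a ketone carbon with O8 as its carbonyl oxygen, bonded directly to the amide carbonyl carbon. In this class one molecule passes through the saddle point; its barriers here are measured from the minimum at the reactant end of the path, at B3LYP-D3(BJ)/def2-SVP, gas phase, on that level's own geometries and harmonic frequencies. The energy that vibrations keep at absolute zero, the zero-point energy, differs between starting point and saddle point: that difference is added to the electronic barrier. With zero-point energy the barrier of this step reads 54.0 kcal/mol, in electronic energy 56.4 kcal/mol: they differ by the correction, -2.4 kcal/mol. -2.3 kcal/mol is the median correction over 79 of the class's steps, and -3.1 kcal/mol to -1.4 kcal/mol holds four in five of them; the step told here lies inside that range. With only the electronic barrier of a further step in hand: take off 2.3 kcal/mol, keep 0.9 kcal/mol as margin; at least four of five counted steps lay inside. On this step the rule predicts 54.1 kcal/mol, the calculation finds 54.0 kcal/mol, 0.1 kcal/mol away, inside the margin.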